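Start with what sits on the alkene `CC(=O)N(C)[CH:7]=[CH2:4]`. C7 carries an amide nitrogen, which also bears a methyl group and an acetyl group. C4 is a bare methylene end with only hydrogens on it. The partner `[N-:6]=[N+:2]=[O:3]` is nitrous oxide, a chain of three atoms with N6 at one end, N2 in the middle and O3 at the other end. It has no groups on it at all.

Each end of the chain has to find one alkene carbon, and there are two ways to pair them. One way puts the substituted carbon at nitrogen: `[N-:6]=[N+:2]=[O:3].CC(=O)N(C)[CH:7]=[CH2:4]>>CC(=O)N(C)[C@@H:7]1[N:6]=[N:2][O:3][CH2:4]1`. Here O3-C4 and N6-C7 form, and the product is `CC(=O)N(C)[C@H]1CON=N1`. The other way puts the substituted carbon at oxygen: `[N-:6]=[N+:2]=[O:3].CC(=O)N(C)[CH:7]=[CH2:4]>>CC(=O)N(C)[C@H:7]1[O:3][N:2]=[N:6][CH2:4]1`. Here O3-C7 and N6-C4 form, and the product is `CC(=O)N(C)[C@@H:7]1[CH2:4][N:6]=[N:2][O:3]1`. Each drawn product holds a ring of five atoms, and the amide group stays on C7.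

The forecaster reasoned that the amide nitrogen would push density onto C4 and leave C7 as the site of partial positive charge. The forecaster reasoned that N6 would be the electrophilic end of nitrous oxide, with the oxygen acting as the donor end. The forecaster argued that the matched pairing would put N6 on C4 and O3 on C7. It judged that the opposite pairing would be a mismatch in charge. The forecaster expected that the path with the substituted carbon at oxygen would have the lower barrier. The forecaster guessed a figure for the gap between the two barriers as well.

Unless something else is named, an energy here is an electronic energy at ωB97M-V/def2-TZVP on geometries from B3LYP-D3(BJ)/def2-SVP in the gas phase and a barrier is counted from the separated molecules. On the choice between the two paths, the blind forecast that the substituted carbon at oxygen path would have the lower barrier holds: the barrier in electronic energy above the separated molecules at ωB97M-V/def2-TZVP//B3LYP-D3(BJ)/def2-SVP in the gas phase on the substituted carbon at oxygen path, 27.2 kcal/mol, is lower than that on the substituted carbon at nitrogen path, 32.4 kcal/mol. The blind forecast of 4.0 kcal/mol for the gap by which the substituted carbon at oxygen path would lie below the other, both barriers taken in electronic energy above the separated molecules at ωB97M-V/def2-TZVP//B3LYP-D3(BJ)/def2-SVP in the gas phase, came out 1.2 kcal/mol too small, which counts as a hit.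

Next comes the state of each new bond at each transition state. Bond orders are Wiberg bond orders in the IAO basis, at B3LYP-D3(BJ)/def2-SVP. At each transition state the reacting atoms form a ring of five atoms.

Take the path with the substituted carbon at nitrogen. O3-C4 has covered 44% of the way to its product bond order at the transition state of the substituted carbon at nitrogen path, and N6-C7 has covered 44% of the way to its product bond order. On average the two forming bonds stand at 44% of their change in bond order. The optimised structure there shows a synchronicity of 1.00 at the transition state of the substituted carbon at nitrogen path.

Turn to the path with the substituted carbon at oxygen. O3-C7 has covered 26% of the way to its product bond order at the transition state of the substituted carbon at oxygen path, and N6-C4 has covered 51% of the way to its product bond order. On average the two forming bonds stand at 38% of their change in bond order. This structure shows a synchronicity of 0.67 at the transition state of the substituted carbon at oxygen path.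

With both saddle points laid out, the two paths can be compared. The substituted carbon at oxygen path is favoured over the substituted carbon at nitrogen path, of the paths computed, and the barrier in electronic energy above the separated molecules at ωB97M-V/def2-TZVP//B3LYP-D3(BJ)/def2-SVP in the gas phase of the substituted carbon at oxygen path lies 5.2 kcal/mol below that of the substituted carbon at nitrogen path.

Set the two transition states side by side, starting with the progress of the new bonds. The mean share of their change in bond order that the two forming bonds have made at the transition state of the substituted carbon at oxygen path, 38%, is smaller than that at the transition state of the substituted carbon at nitrogen path, 44%. On position along the path, the transition state of the substituted carbon at nitrogen path is central, and the transition state of the substituted carbon at oxygen path is early. As for the balance between the two new bonds, the synchronicity at the transition state of the substituted carbon at nitrogen path, 1.00, is larger than that at the transition state of the substituted carbon at oxygen path, 0.67. On the path with the substituted carbon at oxygen, the two bonds can be compared directly: at the transition state of the substituted carbon at oxygen path, O3-C7 is less advanced than N6-C4.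

The two products differ as well. In the calculation, the reaction energy in electronic energy between the separate, relaxed molecules of the two sides at ωB97M-V/def2-TZVP//B3LYP-D3(BJ)/def2-SVP in the gas phase on the substituted carbon at oxygen path, -10.4 kcal/mol, is lower than that on the substituted carbon at nitrogen path, -7.4 kcal/mol. A final check uses the energies from the geometry calculations themselves: the barrier in electronic energy above the separated molecules at B3LYP-D3(BJ)/def2-SVP in the gas phase on the substituted carbon at oxygen path, 21.0 kcal/mol, is lower than that on the substituted carbon at nitrogen path, 27.4 kcal/mol.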